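Let us start with what the forecaster could see and what it could not. It had the two drawn structures, the bonds that change, the level and the medium; it had no number from the calculation. We put the same drawings on the board: partner A is `[CH2-:1]/[N+:6](C)=[CH:3]/C#N`, which bears C1, C3 and N6, and partner B is `C/[CH:5]=[CH:8]/OC`, which bears C5 and C8. In partner A the nitrogen N6 carries a methyl group and a formal positive charge, C1 is a bare methylene end with the formal negative charge, and C3 bears the cyano group. In partner B the carbon C8 carries the methoxy group and C5 the methyl group. C3-C5 forms and C1-C8 forms, so a five-membered ring with one nitrogen closes, and that ring is the product `CO[C@H]1CN(C)[C@H](C#N)[C@@H]1C`.

Now the reasoning from the drawings alone. The forecaster reasoned that the cyano group would make C3 the electron-poor end of the ylide, and that C1 would keep the greater part of the negative charge; this is probably mistaken, since the cyano group stabilises negative charge on C3 and leaves C1 the more electrophilic end. It reasoned that the methoxy group would push electron density toward C5, and that C8 would be left comparatively poor. On its own premises, the forecaster judged the pairing of C5 with C3 to be the stronger one, so it expected C3-C5 to be clearly shorter than C1-C8 at the saddle point. On the energy, the forecaster thought that a cyano-stabilised ylide would be less reactive than a bare one, and that the enol ether would be only a moderately activated partner. The forecaster argued that two sigma bonds replacing two pi bonds should release much energy, and that the saddle point should therefore come early.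

We turn to the optimised endo saddle point, and we begin with its geometry. There we find C3-C5 at 2.36 Å at the transition state. For this bond, the forecast of 2.15 Å for C3-C5 was 0.21 Å too short. The other new bond comes next, and the same structure has C1-C8 at 2.35 Å. The forecast of 2.45 Å for C1-C8 was 0.10 Å too long, which counts as a hit. The guess that C3-C5 would be clearly shorter than C1-C8 does not hold: the lengths are nearly equal.

Before we ask how far the bonds have come, a word on the bookkeeping: the charges are IAO charges and the bond orders are of Wiberg's kind, in the IAO basis, at B3LYP-D3(BJ)/def2-SVP. By that count, C3-C5 has made 29% of its change in bond order at the transition state, and C1-C8 has made 31% of its change in bond order. On the position of the saddle point along the path, the blind forecast that the transition state would be early holds: this is an early transition state.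

What remains is the height of the climb, and for that we need a convention: barriers are counted from the complex of the two partners; unless something else is named they are given in enthalpy, in the gas phase, at ωB97M-V/def2-TZVP//B3LYP-D3(BJ)/def2-SVP. The calculation gives a barrier in enthalpy above the complex of the two partners at ωB97M-V/def2-TZVP//B3LYP-D3(BJ)/def2-SVP in the gas phase that comes to 9.9 kcal/mol. Set against that value, the blind forecast of 12.0 kcal/mol for the barrier in enthalpy above the complex of the two partners at ωB97M-V/def2-TZVP//B3LYP-D3(BJ)/def2-SVP in the gas phase was 2.1 kcal/mol too high. Endo and exo go by the alkene's methyl group here, and not by its ether group.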